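Let us start with what sits around the reacting atoms in `C[C@:3]12[N:5]=[CH:8][C@H:1]([N:7]=[N:2]1)[C@@H]([N+](=O)[O-])[C@@H]2C(F)(F)F`. C3 carries a methyl group and is joined to the carbon bearing the trifluoromethyl group. C1 carries a hydrogen and is joined to the carbon bearing the nitro group. Three bridges link C3 and C1: one through N2 and N7, one through N5 and C8, and one through the two substituted carbons.

Now we read across to the products. Two bonds break, C3-N2 and N7-C1, and the nitrogen bridge leaves as dinitrogen. N2-N7 rises to a triple bond. In the ring left behind, C3-N5 rises to a double bond, C1-C8 rises to a double bond, and C8-N5 drops to a single bond.

That leaves us with some open questions on the board. Does one carbon-nitrogen bond go ahead of the other, with an intermediate in between, or does everything pass through one saddle point? How far along are the bonds at that point? Does charge build up at the ends of the breaking bonds?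

We take the lengths to begin with. On the board we have C3-N2 at 1.53 Å at the reactant end of the path and N7-C1 at 1.52 Å. The saddle point has 1.78 Å for C3-N2 and 1.83 Å for N7-C1 at the transition state. The path has a single stage, and its saddle point has a single imaginary frequency of 481i cm-1.

To say how far each bond has come, we need bond orders, and we fix their meaning here: the charges are IAO charges and the bond orders are of Wiberg's kind, in the IAO basis, at B3LYP-D3(BJ)/def2-SVP. C3-N2 stands at 34% of its change in bond order at the transition state, and N7-C1 stands at 37% of its change in bond order. At the transition state, N7-C1 and C3-N2 are about equally far along. Where does this point lie between reactant and product? On average the two breaking bonds stand at 35% of their change in bond order at the transition state, and the transition state is early.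

What about the bonds that stay in place and change order? The optimised structure has an N2-N7 bond order of 2.32 at the transition state, a C3-N5 bond order of 1.22 and a C1-C8 bond order of 1.22. Beside them stands a C8-N5 bond order of 1.62.

Then the charges. At the nitrogen end of one breaking bond we find a charge of -0.09 e on N2 at the reactant end of the path and a charge of -0.06 e on N2 at the transition state. At its carbon end we find a charge of 0.19 e on C3 at the reactant end of the path and a charge of 0.20 e on C3 at the transition state.

How high is the climb to this saddle point? We need a convention for energies: barriers are counted from the minimum at the reactant end of the path; unless something else is named they are given in electronic energy, in the gas phase, at B3LYP-D3(BJ)/def2-TZVP//B3LYP-D3(BJ)/def2-SVP. The calculation gives a 4.3 kcal/mol barrier in electronic energy above the minimum at the reactant end of the path at B3LYP-D3(BJ)/def2-TZVP//B3LYP-D3(BJ)/def2-SVP in the gas phase. And where does the step end, once dinitrogen has gone? It ends with a -41.8 kcal/mol reaction energy in electronic energy between the minima at the two ends of the path at B3LYP-D3(BJ)/def2-TZVP//B3LYP-D3(BJ)/def2-SVP in the gas phase.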